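`CS[C:7](=[S:9])[O:1][c:8]1ccccc1-c1ccc(Br)cc1`

What stays the same in both reactions is the core around C7: it carries a sulfur that bears a methyl group, a double bond to S9 and a single bond to O1, and O1 holds the aryl ring at C8. Here is the 4-bromophenyl member as drawn: `CS[C:7](=[S:9])[O:1][c:8]1ccccc1-c1ccc(Br)cc1>>CS[C:7]([S:9][c:8]1ccccc1-c1ccc(Br)cc1)=[O:1]`. The cyano member starts from `CSC(=S)Oc1ccccc1C#N` and ends as `CSC(=O)Sc1ccccc1C#N`.

The ring moves from O1 to S9. C8-S9 forms and C8-O1 breaks. C7-S9 drops to a single bond and O1-C7 rises to a double bond.

We change one group. On the ring carbon next to C8, the 4-bromophenyl group gives way to the cyano group. This group stands on no atom that gains or loses a bond; it sits right beside one. What does the swap do to the barrier? And what does it do at the transition state, on the two atoms that C8 leaves and meets?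

Unless something else is named, an energy here is an electronic energy at ωB97M-V/def2-TZVP on geometries from B3LYP-D3(BJ)/def2-SVP in the gas phase and a barrier is counted from the reactant at its lowest located minimum. In the calculation, going from the 4-bromophenyl member to the cyano member lowers the barrier in electronic energy above the reactant at its lowest located minimum at ωB97M-V/def2-TZVP//B3LYP-D3(BJ)/def2-SVP in the gas phase by 3.6 kcal/mol, from 42.5 kcal/mol to 38.9 kcal/mol. For comparison, the barrier in electronic energy above the reactant at its lowest located minimum at B3LYP-D3(BJ)/def2-SVP in the gas phase for the 4-bromophenyl member, 40.8 kcal/mol, is higher than that for the cyano member, 38.9 kcal/mol.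

Now we look at each member's transition state. The charges are IAO charges and the bond orders are of Wiberg's kind, in the IAO basis, at B3LYP-D3(BJ)/def2-SVP. The changed group stands beside C8, and C8 holds the breaking bond. The bond to ask about now is C8-O1. At its oxygen end, the 4-bromophenyl member shows a charge of -0.38 e on O1 at the transition state of the 4-bromophenyl member, and the cyano member shows a charge of -0.36 e on O1 at the transition state of the cyano member.

Then comes the forming bond, C8-S9, at its sulfur end: the charge on S9 at the transition state of the 4-bromophenyl member, -0.04 e, is more negative than that at the transition state of the cyano member, 0.01 e. Now the two bonds as a pair, and C8 between them: the two members are about the same in the mean share of their change in bond order that the two forming and breaking bonds have made, the charge on C8 and the synchronicity, all at the transition state. Along the path, the transition state is central in both members.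

Where does each step end? In the calculation, the reaction energy in electronic energy between the reactant and the product, each at its lowest located minimum at ωB97M-V/def2-TZVP//B3LYP-D3(BJ)/def2-SVP in the gas phase for the 4-bromophenyl member, -13.8 kcal/mol, is higher than that for the cyano member, -14.9 kcal/mol.

Does the charge on S9 at the transition state go along with the barrier here?

In this pair the lower barrier in electronic energy above the reactant at its lowest located minimum at ωB97M-V/def2-TZVP//B3LYP-D3(BJ)/def2-SVP in the gas phase goes with the more positive charge on S9 at the transition state.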